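`Fc1cc(F)cc([C:8](/[CH:2]=[CH:7]\[CH:9]=[CH2:4])=[CH2:6])c1>>Fc1cc(F)cc([C:8]2=[CH:2][CH:7]=[CH:9][CH2:4][CH2:6]2)c1`

`c1ccc(O[C:8](/[CH:2]=[CH:7]\[CH:9]=[CH2:4])=[CH2:6])cc1>>c1ccc(O[C:8]2=[CH:2][CH:7]=[CH:9][CH2:4][CH2:6]2)cc1`

As drawn, from left to right, either reaction is a 6 pi electrocyclic ring closure.

Same in both: an open chain of six carbons in the sequence C6, C8, C2, C7, C9, C4, with three conjugated double bonds along it. C6 and C4 are the two methylene ends. The middle double bond, C2-C7, is drawn cis, with C8 and C9 on one side of it. The chain closes by joining its ends: C4-C6 forms, the one new bond in each reaction, and no bond breaks outright. In the same step, C8-C6 drops to a single bond, C7-C2 drops to a single bond and C4-C9 drops to a single bond, while C2-C8 rises to a double bond and C9-C7 rises to a double bond. The one thing that differs is the group on C8. The 3,5-difluorophenyl member has that aryl ring attached there through a ring carbon; the phenoxy member has its group attached there through oxygen. C8 is directly bonded to C6, one of the two atoms of the new bond. Each product is a six-membered carbon ring with two conjugated double bonds and two adjacent methylene carbons. The group stays on C8, now a ring carbon.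

Two barriers that lie 1.0 kcal/mol or less apart count as too close to call; either member's barrier starts from the reactant at its lowest located minimum; both media use one set of geometries, optimised in the gas phase; the numbers compared are electronic energies at B3LYP-D3(BJ)/def2-SVP.

In the gas phase one finds a barrier of 23.8 kcal/mol for the 3,5-difluorophenyl member and of 26.9 kcal/mol for the phenoxy member; between the two lies a gap of 3.1 kcal/mol, the 3,5-difluorophenyl member being the lower.

In a conductor-like polarizable continuum model of toluene the calculation gives 23.7 kcal/mol for the 3,5-difluorophenyl member and 26.8 kcal/mol for the phenoxy member: the two lie 3.1 kcal/mol apart, and the 3,5-difluorophenyl member has the lower barrier.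

The barriers move by -0.1 kcal/mol for the 3,5-difluorophenyl member and by -0.1 kcal/mol for the phenoxy member between the gas phase and the conductor-like model of toluene: taken as the phenoxy member's barrier less the 3,5-difluorophenyl member's, the gap is +3.1 kcal/mol before the change and after, the same to the tenth.

Across 108 counted pairs of 88 reactions in this class, a single barrier moves by a median of 0.1 kcal/mol, the gap of a pair by a median of 0.1 kcal/mol, signs left aside; eight of ten gaps stay within 0.3 kcal/mol; 74 of the pairs have a gap that is called in the gas phase: in the conductor-like model of toluene the order is kept in 70 of these, turned round in none and too close to call in 4; this pair is among those counted.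

For a further pair of this class, take the gap in the gas phase as the estimate of the gap in the conductor-like model of toluene, usually to within 0.3 kcal/mol; the barriers themselves move no further in this class: 0.1 kcal/mol in the median against 0.1 kcal/mol; what is counted is what the change of medium does to a pair's gap, not the error of the continuum model.

The gap of this pair moves by 0.0 kcal/mol, which lies within the 0.3 kcal/mol that covers eight cases of ten; the order of the two holds, with the 3,5-difluorophenyl member the lower in the gas phase as in the conductor-like model of toluene.

How often such an estimate holds was counted on some computed cases of the class; for further cases it may hold less often.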